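The forecaster saw only the drawn structures, the list of bonds that change, the method and the medium; it saw no energy, no optimised geometry and no bond order. The reactant `[NH2:1][c:5]1[c:8]([OH:7])ccn1N` is a five-membered ring whose ring nitrogen carries an amino group. C5 bears a second amino group through N1, and the neighbouring C8 bears a hydroxyl group through O7. The step removes one hydrogen from each of these two substituents. N1-H1 breaks, O7-H7 breaks, and H7-H1 forms, giving `[H][H]` next to `[H]/[N:1]=[C:5]1\[C:8](=[O:7])C=CN1N`. In the drawn product C5-N1 rises to a double bond and C8-O7 rises to a double bond, while C5-C8 drops to a single bond. The reacting atoms H1, N1, C5, C8, O7 and H7 close a ring of six atoms at the transition state.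

The forecaster reasoned that the reactant ring would give up its cyclic stabilisation on the way to the imine and ketone. It reasoned that molecular hydrogen would be a poor compensation for that loss, so that the product should lie above the reactant. The forecaster argued that expelling dihydrogen should be demanding in itself, since the two hydrogens would have to be brought together from different heteroatoms. The amino group on the ring nitrogen was expected to help only slightly. From this the forecaster concluded that the barrier should be high. The forecaster inferred that the transition state would be late, with both bonds to hydrogen stretched. It expected the oxygen to keep its hydrogen more tightly than the nitrogen, so that O7-H7 should be the shorter of the two breaking bonds at the saddle point.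

The geometry comes before the energy. At the start of the path the optimised structure has N1-H1 at 1.02 Å at the reactant end of the path and O7-H7 at 0.97 Å. At the saddle point the bond from nitrogen to hydrogen is found as N1-H1 at 1.54 Å at the transition state. The forecast of 1.40 Å for N1-H1 was 0.14 Å too short, which counts as a hit. The bond from oxygen to hydrogen appears as O7-H7 at 1.31 Å. On this second length, the forecast of 1.33 Å for O7-H7 was 0.02 Å too long, which counts as a hit. The two hydrogens stand with H7-H1 at 1.00 Å, against H7-H1 at 0.76 Å at the product end of the path. The motion across the saddle point has a single imaginary frequency of 1726i cm-1.

For the height of the saddle point a convention is needed: what follows is electronic energy at ωB97M-V/def2-TZVP on geometries from B3LYP-D3(BJ)/def2-SVP in the gas phase wherever nothing else is named, with each barrier counted from the minimum at the reactant end of the path. The calculation gives a reaction energy of 21.5 kcal/mol in electronic energy between the minima at the two ends of the path at ωB97M-V/def2-TZVP//B3LYP-D3(BJ)/def2-SVP in the gas phase. The climb itself comes out as a barrier in electronic energy above the minimum at the reactant end of the path at ωB97M-V/def2-TZVP//B3LYP-D3(BJ)/def2-SVP in the gas phase that comes to 70.8 kcal/mol. The blind forecast of 72.0 kcal/mol for the barrier in electronic energy above the minimum at the reactant end of the path at ωB97M-V/def2-TZVP//B3LYP-D3(BJ)/def2-SVP in the gas phase was 1.2 kcal/mol too high, which counts as a hit.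

What remains is the place of the saddle point along the path, which is read from bond orders; by bond order is meant the Wiberg bond order in the IAO basis, by charge the IAO charge, at B3LYP-D3(BJ)/def2-SVP. In these terms H7-H1 has made 46% of its change in bond order at the transition state, N1-H1 has made 60% of its change in bond order and O7-H7 has made 53% of its change in bond order. Over all three, the three forming and breaking bonds have made 53% of their change in bond order on average, and the structure shows a synchronicity of 0.93 at the transition state. Concerning the position, the blind forecast that the transition state would be late does not hold: the saddle point is central.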